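The ring of atoms in which the bonds change, present at the saddle point of `C=[C:2]1[N:7]([C:1](N)=O)[CH2:8]1>>C=[C:2]=[N:7][CH2:8][C:1](N)=O`, has four members: C1, C8, C2 and N7. The class of this step gathers steps that start from one molecule, drawn from two public data sets and recomputed at one level, in each of which, as here, a carbon-carbon bond forms, a carbon-carbon bond breaks, a carbon-nitrogen bond breaks and a carbon-nitrogen single bond becomes a double bond. The class takes in which changing bonds share an atom and leaves out all else in a structure; in size the members go up to 10 non-hydrogen atoms.

The reactant is a methyleneaziridine, with a three-membered ring made up of C2, N7 and C8. C2 carries an exocyclic methylene group through a carbon-carbon double bond, and C8 is the ring's methylene carbon. The ring nitrogen N7 bears the carbonyl carbon C1, which also bears a doubly bonded oxygen and an amino group; the molecule is thus a urea with its nitrogen N7 inside the ring. C8-C1 forms as the new carbon-carbon bond, joining the ring methylene carbon to the carbonyl carbon. C8-C2 breaks, and this opens the three-membered ring. N7-C1 breaks, parting the carbonyl carbon from the nitrogen. N7-C2 rises to a double bond. New in the product, an open chain, is the ketenimine unit, with C2 doubly bonded to its methylene carbon and to N7, and the primary carboxamide group now stands on C8.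

Both barriers count from the minimum at the reactant end of the path, at B3LYP-D3(BJ)/def2-SVP in the gas phase, with geometries and harmonic frequencies of that level; in this class one molecule passes through the saddle point. Zero-point energy is what a molecule's vibrations keep at absolute zero; a barrier takes in its change from starting point to saddle point. For this step the calculation gives 69.5 kcal/mol in electronic energy and 67.0 kcal/mol with zero-point energy: its correction is -2.5 kcal/mol. 151 steps counted for the class: a median correction of -3.2 kcal/mol, four in five between -4.2 kcal/mol and -2.4 kcal/mol; this step's correction lies inside that range. For a further step of the class: its electronic barrier less 3.2 kcal/mol, margin 1.0 kcal/mol: enough in at least four of five counted steps. The rule's answer for this step is 66.3 kcal/mol, the calculated barrier 67.0 kcal/mol; they part by 0.7 kcal/mol: inside the margin.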